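`Brc1ccc([C:6]([CH:7]=[C:9]=[O:3])=[O:5])cc1.FC(F)(F)[CH:1]=[O:4]>>FC(F)(F)[C@@H:1]1[O:5][C:6](c2ccc(Br)cc2)=[CH:7][C:9](=[O:3])[O:4]1`

`Brc1ccc([C:6]([CH:7]=[C:9]=[O:3])=[O:5])cc1.C[CH:1]=[O:4]>>C[C@@H:1]1[O:5][C:6](c2ccc(Br)cc2)=[CH:7][C:9](=[O:3])[O:4]1`

One class holds both reactions shown: taken from left to right as drawn, either one is a [4+2] cycloaddition of an alpha-oxoketene with a carbonyl compound to a 1,3-dioxin-4-one.

Same in the trifluoromethyl member and the methyl member: the left-hand side holds one alpha-oxoketene, a chain of O5, C6, C7, C9 and O3 with a bromophenyl ring on C6, O5 doubly bonded to C6 and C7 doubly bonded to C9. Its partner on that side is an aldehyde, with C1 and O4 as the carbonyl group. The right-hand side of each is a single molecule: a six-membered ring running C1, O5, C6, C7, C9, O4 and back to C1, with O3 outside the ring as a carbonyl oxygen on C9. Two bonds form, the same two in both members: O5-C1 and C9-O4. Also new on the right: C6-C7 rises to a double bond. O5-C6, C7-C9 and C1-O4 each drop to a single bond, and those three double bonds are gone. Every pair of atoms bonded on the left stays bonded on the right. The one change from member to member is the group on C1: trifluoromethyl in the trifluoromethyl member, methyl in the methyl member. On both sides it sits directly on an atom whose bonds change. On the left, C1 carries it as the aldehyde carbon, doubly bonded to O4. On the right, C1 is the ring carbon between O4 and O5.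

The reaction energies compared are electronic ones, from the single level B3LYP-D3(BJ)/def2-SVP; lower means further towards the negative; at 1.0 kcal/mol or less apart, two reaction energies are too close to call; the structures of reactants and products were optimised once, in the gas phase, and both media use them; for both members the reaction energy is taken between the separate, relaxed molecules of the two sides, right-hand side less left-hand side.

The trifluoromethyl member has a reaction energy of -36.2 kcal/mol in the gas phase, the methyl member one of -34.4 kcal/mol: a difference of 1.8 kcal/mol, and the trifluoromethyl member lies lower.

In a conductor-like polarizable continuum model of acetonitrile, -35.0 kcal/mol is computed as the reaction energy of the trifluoromethyl member, -32.7 kcal/mol as that of the methyl member; the two differ by 2.3 kcal/mol, with the trifluoromethyl member the lower.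

The methyl member's reaction energy less the trifluoromethyl member's equals the energy of an exchange on paper, in which the methyl member's reaction runs forwards and the trifluoromethyl member's backwards.

From the gas phase to the conductor-like model of acetonitrile, +1.2 kcal/mol is the shift of the trifluoromethyl member's reaction energy and +1.7 kcal/mol that of the methyl member's; that takes the difference from +1.8 kcal/mol to +2.3 kcal/mol: a change of 0.5 kcal/mol.

Within the class (824 counted pairs from 468 reactions), a pair's difference changes by a median of 0.5 kcal/mol, against 1.7 kcal/mol for a reaction energy alone, both as sizes; in eight pairs out of ten the change is 1.1 kcal/mol or less; 551 pairs can be ranked in the gas phase, and in the conductor-like model of acetonitrile the ranking is unchanged in 502, reversed in 1 and lost, as too close, in 48; this pair is part of that count.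

For one more pair from the class, carry the difference in the gas phase over unchanged; eight times out of ten the difference in the conductor-like model of acetonitrile lies within 1.1 kcal/mol of that; the lower member stays the lower in 502 of 551 pairs that can be ranked; single reaction energies are shifted at least twice as much, 1.7 kcal/mol against 0.5 kcal/mol in the median; agreement between the two settings is counted; the accuracy of the continuum model is a separate matter.

Held against that rule, this pair's difference changes by 0.5 kcal/mol, within the rule's 1.1 kcal/mol; and the trifluoromethyl member keeps the lower reaction energy from the gas phase to the conductor-like model of acetonitrile.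

How often such an estimate holds was counted on some computed cases of the class; for further cases it may hold less often.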